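`c1ccc([C:4]#[N+:2][N-:9][C:5](c2cccnc2)=[CH2:6])cc1>>c1ccc([C:4]2=[N:2][N:9]=[C:5](c3cccnc3)[CH2:6]2)cc1`

`FC(F)[C:5](=[CH2:6])[N-:9][N+:2]#[C:4]c1ccccc1>>FC(F)[C:5]1=[N:9][N:2]=[C:4](c2ccccc2)[CH2:6]1`

Read from left to right, both reactions drawn here are of one class: each is a 1,5-electrocyclisation of an N-vinyl nitrile imine.

One group separates the two structures: C5 carries the 3-pyridyl group in the 3-pyridyl member and the difluoromethyl group, a carbon with two fluorine atoms and one hydrogen, in the difluoromethyl member. Everything else in the two reactants is drawn alike. Each reactant contains an open chain of five atoms: C4, N2, N9, C5 and C6. A phenyl ring is attached to C4, which is triply bonded to N2. N2 bears a formal positive charge and N9 a formal negative charge. N9 is singly bonded to C5, and C5 is doubly bonded to the terminal methylene carbon C6.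

In both members, the one bond that forms is C4-C6, which joins the two ends of the chain, and no bond breaks. In the same step, N9-C5 rises to a double bond, C5-C6 drops to a single bond, and C4-N2 is drawn as a double bond in the product. The varied group is on C5, an atom at neither end of the new bond and directly bonded to C6, which is at one end of it. Each product is a neutral five-membered ring of C4, N2, N9, C5 and C6, with its two nitrogen atoms adjacent and the methylene carbon C6 between C4 and C5.

All barriers here come from one level, B3LYP-D3(BJ)/def2-SVP, in the gas phase; two barriers that lie 1.0 kcal/mol or less apart count as too close to call; both kinds of energy are computed on one set of geometries, optimised at B3LYP-D3(BJ)/def2-SVP, with the harmonic frequencies from there; a barrier means, for both members, the height above the reactant at its lowest located minimum; 298.15 K and 1 atm, ideal gas, are the conditions of the free energies.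

In electronic energy the calculation gives 16.0 kcal/mol for the 3-pyridyl member and 18.2 kcal/mol for the difluoromethyl member: the 3-pyridyl member has the lower barrier, by 2.2 kcal/mol.

The 3-pyridyl member comes to a barrier of 17.1 kcal/mol in free energy, the difluoromethyl member to one of 18.8 kcal/mol: the 3-pyridyl member has the lower barrier, by 1.7 kcal/mol.

Between electronic energy and free energy the two barriers move by +1.1 kcal/mol (the 3-pyridyl member) and +0.6 kcal/mol (the difluoromethyl member); the gap between the two, counted as the difluoromethyl member's barrier less the 3-pyridyl member's, changes from +2.2 kcal/mol to +1.7 kcal/mol, by 0.5 kcal/mol.

Among 86 counted pairs that 59 reactions of the class form, the same change of the kind of energy moves a barrier by 0.7 kcal/mol in the median and a pair's gap by 0.4 kcal/mol, sizes without sign; eight of ten gaps move by 0.6 kcal/mol or less; of the 41 pairs with a called gap in electronic energy the order is the same in free energy for 30, the other way round for none and too close to call for 11; the class's count takes in this pair too.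

As for a further pair of this class, the estimate of the gap in free energy is the gap in electronic energy, to within 0.6 kcal/mol in eight cases of ten; a single barrier moves further, though by less than twice as much: 0.7 kcal/mol in the median against 0.4 kcal/mol; how true the harmonic treatment is lies outside these numbers.

Here the gap moves by 0.5 kcal/mol, which is within the allowance of 0.6 kcal/mol; the 3-pyridyl member has the lower barrier in electronic energy and in free energy alike: the order holds.

How often such an estimate holds was counted on some computed cases of the class; for further cases it may hold less often.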